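I start where the forecaster started, with the drawing alone: `FC(F)(F)/[C:6]([CH:4]=[CH2:8])=[CH:7]/[CH3:1]>>FC(F)(F)/[C:6](=[CH:4]/[CH3:8])[CH:7]=[CH2:1]`. The forecaster thought the two sides were one molecule with its ends exchanged.

I read the left side atom by atom. C1 is a methyl carbon, and it carries H1. C1 sits on C7. C7 is double bonded to C6. C6 carries the trifluoromethyl group and a vinyl group made of C4 and C8, with C8 as its methylene end. On the right side the former H1 sits on C8. So H1-C1 breaks and H1-C8 forms. C1-C7 rises to a double bond. C6-C4 rises to a double bond. C7-C6 drops to a single bond. C4-C8 drops to a single bond. That settles the bookkeeping.

The step drawn here, read from left to right, is a [1,5]-sigmatropic hydrogen shift.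

The molecules on the two sides of this step are the same, though atoms have changed places: the step is degenerate.

The forecaster assumed that C1 and C8 already stood on the same side of the diene. The forecaster reasoned that the main cost should lie in bringing C1 and C8 close enough for H1 to bridge them. It reasoned that H1 would have to stretch away from C1 and that the framework would have to pucker. The forecaster judged that the trifluoromethyl group on C6 should be remote from the transfer of H1. It expected that group to change the barrier only marginally. The forecaster thought the entropic cost should stay modest for a step inside one molecule. The forecaster concluded with a single figure for the barrier. The forecaster reasoned that exchanged ends should give equal lengths for H1-C1 and H1-C8. It guessed one value for both. It concluded that the transition state should be central.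

I turn to the calculation, energies to begin with. Unless something else is named, an energy here is a free energy (harmonic, 1 atm) at ωB97M-V/def2-TZVP on geometries from B3LYP-D3(BJ)/def2-SVP in the gas phase and a barrier is counted from the reactant at its lowest located minimum. For the two ends of the step the calculation gives a 0.0 kcal/mol reaction energy in free energy (harmonic, 1 atm) between the reactant and the product, each at its lowest located minimum at ωB97M-V/def2-TZVP//B3LYP-D3(BJ)/def2-SVP in the gas phase.

How high is the climb between them? The barrier in free energy (harmonic, 1 atm) above the reactant at its lowest located minimum in the gas phase, always with the saddle point and the minima on both sides as optimised at B3LYP-D3(BJ)/def2-SVP, comes to 33.0 kcal/mol at B3LYP-D3(BJ)/def2-SVP, 34.5 kcal/mol at B3LYP-D3(BJ)/6-31G(d), 31.9 kcal/mol at PBE0-D3(BJ)/def2-TZVP, 35.5 kcal/mol at ωB97X-D/6-311+G(d,p) and 36.3 kcal/mol at ωB97M-V/def2-TZVP. The blind forecast of 37.0 kcal/mol for the barrier in free energy (harmonic, 1 atm) above the reactant at its lowest located minimum at ωB97M-V/def2-TZVP//B3LYP-D3(BJ)/def2-SVP in the gas phase was 0.7 kcal/mol too high, which counts as a hit.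

Does a continuum medium move that climb? Going from the gas phase to the SMD (solvation model based on density) continuum model of acetonitrile at B3LYP-D3(BJ)/def2-SVP, in electronic energy, moves the barrier, counted from the reactant at its lowest located minimum, by 0.1 kcal/mol: the two values count as about the same. Going from the gas phase to the SMD (solvation model based on density) continuum model of toluene at B3LYP-D3(BJ)/def2-SVP, in electronic energy, moves the barrier, counted from the reactant at its lowest located minimum, by 0.1 kcal/mol: the two values count as about the same.

I check the saddle point itself. The calculation finds a single imaginary frequency of 1566i cm-1.

Now the bond that breaks. The path opens with H1-C1 measuring 1.10 Å at the reactant end of the path. Next comes H1-C1 measuring 1.43 Å at the transition state. The forecast of 1.42 Å for H1-C1 was 0.01 Å too short, which counts as a hit.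

Now the bond that forms. The optimised structure has H1-C8 measuring 1.44 Å. The forecast of 1.42 Å for H1-C8 was 0.02 Å too short, which counts as a hit. The path closes with H1-C8 measuring 1.10 Å at the product end of the path.

Charges and bond orders need a convention. By bond order is meant the Wiberg bond order in the IAO basis, by charge the IAO charge, at B3LYP-D3(BJ)/def2-SVP. C1 is the atom that gives up H1. I read C1 with a charge of -0.39 e at the reactant end of the path and C1 with a charge of -0.34 e at the transition state. C8 is the atom that takes H1. I read C8 with a charge of -0.27 e at the reactant end of the path and C8 with a charge of -0.34 e at the transition state.

How far has each bond come? The two bonds to the migrating atom show a bond order of 0.46 for H1-C8 and a bond order of 0.46 for H1-C1. One arm of the carbon chain shows a bond order of 1.40 for C1-C7 and a bond order of 1.42 for C7-C6. The other arm shows a bond order of 1.42 for C6-C4 and a bond order of 1.40 for C4-C8. H1-C1 has made 52% of its change in bond order, and H1-C8 has made 48% of its change in bond order. The two forming and breaking bonds have made 50% of their change in bond order on average. I also note a synchronicity of 0.96 at the transition state. The blind forecast that the transition state would be central holds: the transition state is central.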